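What bonds change when this ketene reacts with this cyclic alkene, and how high is the barrier?

Begin with the groups that sit on the reacting atoms in the reaction as drawn: `CO[CH:2]=[C:1]=O.C1C[CH:5]=[CH:7]O1>>CO[C@H:2]1[C:1](=O)[C@@H:5]2CCO[C@H:7]12`. The step drawn here, read from left to right, is a [2+2] cycloaddition of a ketene with an alkene to a cyclobutanone.

The ketene, `CO[CH:2]=[C:1]=O`, is a chain of two carbons and an oxygen joined by two double bonds. C1 stands in the middle of that chain, bonded to C2 and to the carbonyl oxygen and to nothing else. C2 carries one hydrogen and a methoxy group, whose oxygen is bonded directly to it.

The alkene, `C1C[CH:5]=[CH:7]O1`, is a five-membered ring of four carbons and one oxygen, with one double bond, between C5 and C7. C7 carries one hydrogen and is bonded directly to the ring oxygen. C5 carries one hydrogen and is bonded to a methylene group of the ring, and a second methylene group links that one to the ring oxygen. Neither C5 nor C7 has a substituent outside the ring.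

Two bonds form. The new bond C2-C7 links the methoxy-bearing carbon of the ketene to the alkene carbon that bears the ring oxygen. The new bond C1-C5 links the carbonyl carbon to the alkene carbon that bears the methylene group. C2-C1 drops to a single bond, and C5-C7 drops to a single bond.

The product, `CO[C@H:2]1[C:1](=O)[C@@H:5]2CCO[C@H:7]12`, holds a new four-membered ring, which shares one edge with the five-membered ring of the alkene. Its members are C2, C1, C5 and C7, and C1 is now a ring ketone carbon.

Both barriers count from the separated molecules, at B3LYP-D3(BJ)/def2-SVP in the gas phase, with geometries and harmonic frequencies of that level; in this class two molecules meet at the saddle point. Zero-point energy is what a molecule's vibrations keep at absolute zero; a barrier takes in its change from starting point to saddle point. This reaction's barrier: 2.3 kcal/mol in electronic energy, 4.1 kcal/mol with zero-point energy; the correction is +1.8 kcal/mol. Four in five of 86 counted reactions of the class show a correction from +0.9 kcal/mol to +1.9 kcal/mol, median +1.4 kcal/mol. What to try on a further reaction of the class: add 1.4 kcal/mol, allow a margin of 0.5 kcal/mol; at least four cases in five stayed inside that. Here: 3.7 kcal/mol by the sum, 4.1 kcal/mol by the calculation: 0.4 kcal/mol apart, inside the margin.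

How often such an estimate holds was counted on some computed cases of the class; for further cases it may hold less often.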